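Let us start with what you can read off the drawings. The first molecule is `CC(=O)[N-:9][N+:3](C)=[CH2:4]`. Its reacting atoms are the methylene carbon C4, the positively charged nitrogen N3 and the negatively charged nitrogen N9. What sits on them? N3 carries a methyl group and is double-bonded to C4. N9 carries an acetyl group, with the carbonyl carbon directly attached to it. The second molecule is `FC(F)(F)[C:5]#[CH:7]`, an alkyne. C5 bears the trifluoromethyl group, and C7 bears only a hydrogen.

Now look at the product, `CC(=O)[N:9]1[N:3](C)[CH2:4][C:5](C(F)(F)F)=[CH:7]1`. Which atoms have become joined? C4-C5 forms, and N9-C7 forms. C4-N3 drops to a single bond, and C5-C7 drops to a double bond. The formal charges on the two nitrogen atoms are gone. Count the ring of the drawn product and you find five members: two nitrogen atoms and three carbon atoms. The trifluoromethyl group ends up on the ring carbon next to the methylene, and the acetyl-bearing nitrogen is attached to the ring carbon with the hydrogen.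

So here is what is open. How high is the saddle point that the pair has to pass? And how far does that height depend on the level at which you evaluate the energy? Before any energy, you need the convention: barriers are counted from the separated molecules; unless something else is named they are given in electronic energy, in the gas phase, at B3LYP-D3(BJ)/def2-SVP. The saddle point and the minima on both sides were optimised at B3LYP-D3(BJ)/def2-SVP, and every other level enters as a single point on those structures.

Take the shifts one level at a time. Change the basis set and keep the rest: going from B3LYP-D3(BJ)/def2-SVP to B3LYP-D3(BJ)/6-31G(d)//B3LYP-D3(BJ)/def2-SVP, in electronic energy in the gas phase, moves the barrier, counted from the separated molecules, by 0.1 kcal/mol, which counts as about the same. What about the next level on our list? Here going from B3LYP-D3(BJ)/def2-SVP to M06-2X/def2-TZVP//B3LYP-D3(BJ)/def2-SVP, in electronic energy in the gas phase, raises the barrier, counted from the separated molecules, by 5.2 kcal/mol. And for the remaining one, going from B3LYP-D3(BJ)/def2-SVP to ωB97X-D/def2-SVP//B3LYP-D3(BJ)/def2-SVP, in electronic energy in the gas phase, raises the barrier, counted from the separated molecules, by 2.6 kcal/mol.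

With the shifts in hand, you can set the barriers themselves side by side: keeping the structures of the saddle point and of the minima on both sides as B3LYP-D3(BJ)/def2-SVP gave them, the barrier in electronic energy above the separated molecules in the gas phase is 2.0 kcal/mol at B3LYP-D3(BJ)/def2-SVP, 2.1 kcal/mol at B3LYP-D3(BJ)/6-31G(d), 7.3 kcal/mol at M06-2X/def2-TZVP and 4.6 kcal/mol at ωB97X-D/def2-SVP.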